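`Cc1ccc2c(c1)O[C@H](c1ccco1)C[C:2]2=[O:1].[IrH+:3]<-1<-2<-3<-4<-5([O:4]CC[NH:7]5C)<-[c]5(C)[c]4(C)[c]3(C)[c]2([c-]51C)C`

The furan ring, the benzene ring with its methyl group, and the oxygen-containing ring fused to that benzene ring stay intact on both sides of the step, as do the methyl group on N7 and the carbon chain that links N7 to O4. The organic partner is a chromanone, with its carbonyl group at C2 and O1, and the metal partner is an iridium complex that carries H3 on Ir3 and H7 on N7: `Cc1ccc2c(c1)O[C@H](c1ccco1)C[C:2]2=[O:1].[IrH+:3]<-1<-2<-3<-4<-5([O:4]CC[NH:7]5C)<-[c]5(C)[c]4(C)[c]3(C)[c]2([c-]51C)C>>Cc1ccc2c(c1)O[C@H](c1ccco1)C[C@@H:2]2[OH:1].[Ir+:3]1<-2<-3<-4<-5(<-[c]6([c-]2([c]3(C)[c]5([c]64C)C)C)C)[N:7](CC[O:4]1)C`. The step is a transfer of two hydrogens, one from iridium and one from nitrogen, to a carbonyl group. The carbonyl carbon C2 sits in the oxygen-containing ring, between the benzene ring and a methylene group. In the starting complex Ir3 holds pentamethylcyclopentadienyl and an amino alkoxide. Coordinates and energies are those of OrbMol v2 (a neural network potential). The whole is neutral, as the charges drawn on the metal and on its ring cancel. By the drawing, C2-H3 and O1-H7 form, and Ir3-H3 and N7-H7 break. In the product, C2 is a new stereocentre, drawn with one configuration, and O1 is a hydroxyl oxygen. The two drawn molecules make up one complex at the start and at the end.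

The drawing leaves the course of the step open. Do H3 and H7 travel in step, or does one run ahead? How far have they travelled at the top? Does the carbonyl group already resemble an alcohol there? What does the passage cost in energy, and does the finish lie above or below the start?

For the bonds that break, the lengths run as follows. At the outset Ir3-H3 is 1.60 Å, at the top 1.94 Å, and at the outset N7-H7 is 1.02 Å, at the top 1.15 Å. The bonds being made read as follows. C2-H3 is 1.21 Å at the top and 1.10 Å at the finish, and O1-H7 is 0.98 Å at the finish. The hydride still bridges metal and carbon at the transition state, nearer to carbon, while the proton is on the move. No length is given for O1-H7 in the transition structure, where the method is less certain. The carbonyl bond and the path of the hydride complete the picture. O1-C2 runs from 1.22 Å at the outset to 1.33 Å at the top and to 1.41 Å at the finish. The angle Ir3-H3-C2 is 156° at the top. The chelate ring on the metal also adjusts. Ir3-N7 stands at 2.10 Å at the top, against 2.16 Å at the outset and 1.97 Å at the finish, and Ir3-O4 runs from 2.06 Å through 2.00 Å at the top to 1.97 Å.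

OrbMol v2 was fitted to ωB97M-V/def2-TZVPD; a small network trained at that level on like steps corrected the electronic energies. Electronic energies contain no zero-point energy, and a hydrogen moves in this step. Numbers mean gas-phase electronic energy, counted from the starting form. The step takes a climb of 18.1 kcal/mol to the saddle point. The barrier starts from a single conformer and arrangement of the partners, and a lower one may exist. The step ends 5.2 kcal/mol above its start, and the complex at the finish faces a return barrier of 12.9 kcal/mol. This is one step of the cycle, from a complex taken as already formed.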